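`COC(=O)c1ccc([C:3]([CH2:8][O:9][CH:4]=[CH2:1])=[CH2:6])cc1`

Notes on this step, for later. Start with what hangs on the atoms. C3 carries a benzene ring, and para to C3 on that ring sits a methyl ester group. C3 is also bonded to two methylene carbons: C6, joined to it by a double bond, and C8, joined to it by a single bond. C8 carries O9, and O9 carries a vinyl group, with C4 as the carbon on oxygen and C1 as its terminal methylene. The reactant is `[CH2:1]=[CH:4][O:9][CH2:8][C:3](=[CH2:6])c1ccc(C(=O)OC)cc1`, an ether with an alkene on each side of O9. The product is `[CH2:8]=[C:3]([CH2:6][CH2:1][CH:4]=[O:9])c1ccc(C(=O)OC)cc1`: an aldehyde at C4 with O9 as its oxygen, a chain running C3, C6, C1, C4, and C8 as a terminal methylene on C3. The benzene ring and the ester group are drawn the same on both sides, and the ring stays on C3.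

The step drawn here, read from left to right, is a Claisen-type [3,3]-sigmatropic rearrangement of an allyl vinyl or allyl aryl ether, sulfide or amine.

The drawings give the bookkeeping. C1-C6 forms and O9-C8 breaks. C4-O9 rises to a double bond and C8-C3 rises to a double bond. C1-C4 drops to a single bond and C3-C6 drops to a single bond. Counting the double bonds outside the ring and the ester group, the reactant has two between carbons, while the product has one between carbons and one between carbon and oxygen. O9 starts as an ether oxygen between C8 and C4 and ends as a carbonyl oxygen on C4 alone. Six atoms are in play, C1, C4, O9, C8, C3 and C6, and at the transition state they form a ring of six atoms in a chair.

What would one expect from the structures alone? The forecaster reasoned that the electron flow would be cyclic. It concluded that bond forming and bond breaking should be strongly coupled, on a path with a single stage. The forecaster argued that O9-C8 should change before C1-C6. It reasoned that the aryl group on C3 would conjugate with the developing allyl fragment. The forecaster thought that the para ester would mildly stabilise a delocalised, partly anionic allyl fragment, but it was probably mistaken, since in a Claisen transition state the allyl fragment is usually partly cationic. It inferred that a more dissociative transition state would be favoured. The transition state was expected to lie about midway along the path. The forecaster reasoned that the same conjugation should stabilise the transition state and lower the barrier somewhat. It guessed a definite figure for that barrier.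

Now the calculation, walking from the reactant end. Barriers are counted from the minimum at the reactant end of the path; unless something else is named they are given in electronic energy, in the gas phase, at B3LYP-D3(BJ)/def2-SVP. The charges are IAO charges and the bond orders are of Wiberg's kind, in the IAO basis. At each point on the path two bonds get watched, C1-C6 and O9-C8, each with a length and a bond order.

Where on the way does the top of the climb come? The transition state lies at 41% of the stretch of the path in which the bonds change. The blind forecast that the transition state would be central holds: judged by how far the bond changes have come, the transition state is central. In the molecule at that top, look at the pair C1-C6 and O9-C8: 41% into the stretch of the path in which the bonds change, the electronic energy at B3LYP-D3(BJ)/def2-SVP in the gas phase stands at 24.9 kcal/mol above the minimum at the reactant end of the path; C1-C6 is 2.31 Å long (bond order 0.33), O9-C8 is 1.89 Å long (0.46).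

How high is that top? The climb comes out as a barrier of 24.9 kcal/mol in electronic energy above the minimum at the reactant end of the path at B3LYP-D3(BJ)/def2-SVP in the gas phase. Beside it stands a barrier of 29.1 kcal/mol in electronic energy above the minimum at the reactant end of the path at ωB97M-V/def2-TZVP//B3LYP-D3(BJ)/def2-SVP in the gas phase. For the height of the climb, the blind forecast of 26.0 kcal/mol for the barrier in electronic energy above the minimum at the reactant end of the path at B3LYP-D3(BJ)/def2-SVP in the gas phase lies 1.1 kcal/mol over the calculated value and counts as a hit.

Do the two bonds change together or one after the other? C1-C6 is half changed at 53% of the stretch of the path in which the bonds change, and O9-C8 is half changed at 40% of that stretch. The blind forecast that O9-C8 would change before C1-C6 along the path has the numbers leaning in its favour: they put O9-C8 ahead, though not by enough on every measure for a firm call.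

How many stages does the path have? The forecast that the path would run in one stage holds: the path has a single stage.

Next, the same pair of bonds, close to the limit of the stretch. 98% into the stretch of the path in which the bonds change, the electronic energy at B3LYP-D3(BJ)/def2-SVP in the gas phase stands at 5.9 kcal/mol below the minimum at the reactant end of the path; C1-C6 is 1.62 Å long (bond order 0.93), O9-C8 is 2.40 Å long (0.04). The point at 98% of that stretch is not the path's end: its energy stands 11.4 kcal/mol above the minimum at the product end of the path. The step has a reaction energy of -17.3 kcal/mol in electronic energy between the minima at the two ends of the path at B3LYP-D3(BJ)/def2-SVP in the gas phase.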